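`COC[N:4]=[N+:6]=[N-:5].COC[CH:3]=[CH2:2]`

Straight off the drawing: each partner carries a methoxymethyl group, on N4 at one end of the azide chain and on C3 of the alkene. The whole step as drawn: `COC[N:4]=[N+:6]=[N-:5].COC[CH:3]=[CH2:2]>>COC[N:4]1[N:6]=[N:5][C@H:3](COC)[CH2:2]1`. As drawn, from left to right, this step is a 1,3-dipolar cycloaddition of an azide to an alkene.

The azide chain runs N4, N6, N5. N4 bears the methylene of the methoxymethyl group, and that methylene bears the methoxy oxygen, so one carbon separates N4 from the oxygen. N6, in the middle, carries the formal plus charge, and N5, at the free end, carries the formal minus charge and has no substituent. On the alkene side, C2 is the bare methylene end with two hydrogens, while C3 has one hydrogen and the methoxymethyl group, again with one carbon between the reacting atom and the oxygen. Neither methoxy oxygen is a reacting atom, and no bond inside either side group changes.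

Two bonds form, and the drawing pairs the ends crosswise: the substituted N4 bonds to the unsubstituted C2 in the new bond N4-C2, and the bare N5 bonds to the substituted C3 in the new bond N5-C3. N4-N6 drops to a single bond, and C2-C3 drops to a single bond. At the saddle point the reacting atoms form a ring of five atoms.

The product is a neutral five-membered ring of three nitrogens and two carbons, with a double bond drawn between N6 and N5. N4 now bears C2 as well as its methoxymethyl group, and C3, bearing N5, C2, hydrogen and methoxymethyl, is drawn as a stereocentre of one defined configuration.

Counted from the separated molecules: electronic energies, gas phase, geometries from B3LYP-D3(BJ)/def2-SVP throughout. 13.3 kcal/mol at B3LYP-D3(BJ)/def2-SVP, 17.3 kcal/mol at B3LYP-D3(BJ)/def2-TZVP: this step's barrier moves by +4.0 kcal/mol between the two. The class's own record, 443 steps computed alike: a median move of +4.2 kcal/mol, eight of ten from +3.4 kcal/mol to +5.3 kcal/mol: this step lies inside that span. The barrier at B3LYP-D3(BJ)/def2-SVP with the class's median added came within 1.1 kcal/mol of the barrier at B3LYP-D3(BJ)/def2-TZVP in eight of ten or more of these steps: allow for as much on a next step of the class. For this step too the sum came within the allowance: 17.5 kcal/mol, 0.2 kcal/mol from its barrier at B3LYP-D3(BJ)/def2-TZVP.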